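Two things have to happen in `O=C(C[N+:4]([B-:7](F)(F)[CH2:9][CH:3]=[CH2:5])=[CH2:6])C(F)(F)F>>O=C(C[N:4]([B:7](F)F)[CH2:6][CH2:5][CH:3]=[CH2:9])C(F)(F)F`: C5-C6 forms and C9-B7 breaks. The step drawn here, read from left to right, is a transfer of the allyl group from boron to the imine carbon within the adduct of an allylborane with an imine, over a ring of six, giving an aminoborane. Read the labels: C9 is the allyl carbon on boron B7, C3 is its neighbour and C5 is the alkene end, while C6 is the imine carbon on N4. In the same step, C3-C9 rises to a double bond, C5-C3 drops to a single bond and N4-C6 drops to a single bond. The six atoms C5, C3, C9, B7, N4 and C6 form the ring at the saddle point, a chair.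

A chemist wants one figure for the height of that saddle point. How high is it? And how far does the figure move with the kind of energy, the level and the medium?

The setting, unless another is named: electronic energy, ωB97M-V/def2-TZVP//B3LYP-D3(BJ)/def2-SVP, the gas phase, with a barrier measured from the reactant at its lowest located minimum. On that footing the climb comes to a 6.1 kcal/mol barrier in electronic energy above the reactant at its lowest located minimum at ωB97M-V/def2-TZVP//B3LYP-D3(BJ)/def2-SVP in the gas phase. Counting the zero-point energy brings a 6.5 kcal/mol barrier in electronic energy with zero-point energy above the reactant at its lowest located minimum at ωB97M-V/def2-TZVP//B3LYP-D3(BJ)/def2-SVP in the gas phase. The next figure is the energy gap between the reactant and the saddle point once vibrational, rotational and translational heat content and the pressure-volume term are included. For enthalpy the step shows a 5.7 kcal/mol barrier in enthalpy above the reactant at its lowest located minimum at ωB97M-V/def2-TZVP//B3LYP-D3(BJ)/def2-SVP in the gas phase. Free energy comes next, with a 7.7 kcal/mol barrier in free energy (harmonic, 1 atm) above the reactant at its lowest located minimum at ωB97M-V/def2-TZVP//B3LYP-D3(BJ)/def2-SVP in the gas phase. The treatment of low modes then gives a 7.4 kcal/mol barrier in free energy (low modes after Grimme, 1 atm) above the reactant at its lowest located minimum at ωB97M-V/def2-TZVP//B3LYP-D3(BJ)/def2-SVP in the gas phase. Changing the standard state gives a 7.7 kcal/mol barrier in free energy (harmonic, 1 M) above the reactant at its lowest located minimum at ωB97M-V/def2-TZVP//B3LYP-D3(BJ)/def2-SVP in the gas phase and a 7.4 kcal/mol barrier in free energy (low modes after Grimme, 1 M) above the reactant at its lowest located minimum at ωB97M-V/def2-TZVP//B3LYP-D3(BJ)/def2-SVP in the gas phase.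

Now keep the geometries and swap the method. Level after level on the same structures (the saddle point and the minima on both sides, from B3LYP-D3(BJ)/def2-SVP), the barrier in electronic energy above the reactant at its lowest located minimum in the gas phase reads 3.5 kcal/mol at B3LYP-D3(BJ)/def2-SVP, 2.9 kcal/mol at B3LYP-D3(BJ)/6-31G(d), 3.8 kcal/mol at M06-2X/6-31G(d), 5.2 kcal/mol at M06-2X/def2-TZVP and 6.1 kcal/mol at ωB97M-V/def2-TZVP. Against the level of the geometry itself, in electronic energy in the gas phase, the change from B3LYP-D3(BJ)/def2-SVP to B3LYP-D3(BJ)/6-31G(d)//B3LYP-D3(BJ)/def2-SVP moves the barrier, counted from the reactant at its lowest located minimum, by 0.6 kcal/mol: the two values count as about the same. Likewise, in electronic energy in the gas phase, the change from B3LYP-D3(BJ)/def2-SVP to M06-2X/6-31G(d)//B3LYP-D3(BJ)/def2-SVP moves the barrier, counted from the reactant at its lowest located minimum, by 0.3 kcal/mol: the two values count as about the same. Likewise again, in electronic energy in the gas phase, the change from B3LYP-D3(BJ)/def2-SVP to M06-2X/def2-TZVP//B3LYP-D3(BJ)/def2-SVP raises the barrier, counted from the reactant at its lowest located minimum, by 1.7 kcal/mol.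

Last comes the medium around the molecule, where at B3LYP-D3(BJ)/def2-SVP, in electronic energy, a conductor-like polarizable continuum model of acetonitrile in place of the gas phase raises the barrier, counted from the reactant at its lowest located minimum, by 1.1 kcal/mol, and at B3LYP-D3(BJ)/def2-SVP, in electronic energy, the SMD (solvation model based on density) continuum model of acetonitrile in place of the gas phase raises the barrier, counted from the reactant at its lowest located minimum, by 1.3 kcal/mol. For the remaining medium, at B3LYP-D3(BJ)/def2-SVP, in electronic energy, a conductor-like polarizable continuum model of toluene in place of the gas phase moves the barrier, counted from the reactant at its lowest located minimum, by 0.6 kcal/mol: the two values count as about the same, and at B3LYP-D3(BJ)/def2-SVP, in electronic energy, the SMD (solvation model based on density) continuum model of toluene in place of the gas phase moves the barrier, counted from the reactant at its lowest located minimum, by 0.6 kcal/mol: the two values count as about the same.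

Where does the step lead? The drawn change has a reaction energy that comes to -27.0 kcal/mol in electronic energy between the minima at the two ends of the path at B3LYP-D3(BJ)/def2-SVP in the gas phase. It also has a reaction energy that comes to -28.7 kcal/mol in electronic energy between the minima at the two ends of the path at ωB97M-V/def2-TZVP//B3LYP-D3(BJ)/def2-SVP in the gas phase.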